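`C[C:5]#[N+:9][N-:6][C:7](c1ccoc1)=[C:4](C)[CH3:10]`

At the saddle point of this step, which carbon has the firmer hold on H10?

I write the step down before anything else: `C[C:5]#[N+:9][N-:6][C:7](c1ccoc1)=[C:4](C)[CH3:10]>>C/[CH:5]=[N:9]/[N:6]=[C:7](/c1ccoc1)[C:4](C)=[CH2:10]`. The step drawn here, read from left to right, is a [1,6] shift of hydrogen from a methyl group, cis to the dipole on the far carbon of the vinyl group, to the nitrile carbon of an N-vinyl nitrile imine, giving an azine. This shift is one of two rival steps of this nitrile imine, and this calculation does not show it to beat the other, ring closure to a 4H-pyrazole.

Now I read the left side. C5 carries a methyl group and is drawn triple to N9, which bears the plus charge. N6 bears the minus charge and is bonded to C7. C7 holds the furan ring and is drawn double to C4. C4 carries two methyl groups, and C10 is the carbon of one of them. H10 is bonded to C10.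

Now the right side. The former H10 is bonded to C5. I commit to the drawn changes: H10-C5 forms and H10-C10 breaks. Along the chain, C10-C4 rises to a double bond, C4-C7 drops to a single bond, and C7-N6 rises to a double bond. N9-C5 is drawn triple on the left and double on the right.

I have my questions. How long are the two bonds to H10 at the saddle point? How far has each one changed? What charge does H10 carry? How high is the climb, and where does the step end?

I need the two ends of the path as a yardstick. The calculation has H10-C10 at 1.11 Å at the reactant end of the path, and the optimised product has H10-C5 at 1.11 Å at the product end of the path.

I move to the saddle point, a structure with a single imaginary frequency of 1254i cm-1. In distance, H10-C10 at the transition state, 1.33 Å, is shorter than H10-C5, 1.40 Å.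

Distance is one measure, and bond order is another. Charges are IAO charges and bond orders are Wiberg bond orders in the IAO basis, at B3LYP-D3(BJ)/def2-SVP. The saddle point carries an H10-C5 bond order of 0.41 at the transition state and an H10-C10 bond order of 0.51. Against the ends of the path, H10-C5 stands at 44% of its change in bond order, and H10-C10 stands at 46% of its change in bond order. I settle my opening question on bond order: H10-C10 and H10-C5 are about equally far along at the transition state.

I place the saddle point on the path: the transition state is central, and the path runs in one stage.

Next, the charge on the travelling atom. The path starts with H10 with a charge of 0.13 e at the reactant end of the path, and the saddle point has H10 with a charge of 0.12 e at the transition state.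

Now the cost. The setting, unless another is named: free energy (low modes after Grimme, 1 atm), B3LYP-D3(BJ)/def2-TZVP//B3LYP-D3(BJ)/def2-SVP, the gas phase, with a barrier measured from the reactant at its lowest located minimum. For the climb itself, one set of structures, the saddle point and the minima on both sides as optimised at B3LYP-D3(BJ)/def2-SVP, gives a barrier in free energy (low modes after Grimme, 1 atm) above the reactant at its lowest located minimum in the gas phase of 21.0 kcal/mol at B3LYP-D3(BJ)/def2-SVP, 21.4 kcal/mol at B3LYP/6-31G(d), 20.2 kcal/mol at PBE0-D3(BJ)/def2-SVP, 23.3 kcal/mol at ωB97M-V/def2-TZVP and 21.8 kcal/mol at B3LYP-D3(BJ)/def2-TZVP.

Does a polar continuum around the molecule move that climb? The barrier, counted from the reactant at its lowest located minimum, moves by 0.7 kcal/mol on the way from the gas phase into the SMD (solvation model based on density) continuum model of acetonitrile, at B3LYP-D3(BJ)/def2-SVP, in electronic energy: the two values count as about the same.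

Where does the step end? The calculation closes it with a reaction energy of -22.3 kcal/mol at B3LYP-D3(BJ)/def2-TZVP//B3LYP-D3(BJ)/def2-SVP in the gas phase, in free energy (low modes after Grimme, 1 atm), between the reactant and the product, each at its lowest located minimum.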